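Look at the two alkenes as drawn: `C[C:9](C)=[CH:7]C(F)(F)F` and `C[C:9](C)=[CH:7]OC(F)(F)F`. Each has two methyl groups on C9 and one hydrogen on C7. The one difference is the other group on C7: a trifluoromethyl group joined through its carbon in the first alkene, a trifluoromethoxy group joined through oxygen in the second. Each alkene meets the same partner, `[CH:1]#[N+:3][CH2-:2]`, and the trifluoromethyl reaction is drawn as `[CH:1]#[N+:3][CH2-:2].C[C:9](C)=[CH:7]C(F)(F)F>>C[C:9]1(C)[CH:1]=[N:3][CH2:2][C@@H:7]1C(F)(F)F`. Two new bonds form, C1-C9 and C2-C7. The product is a five-membered ring that holds one nitrogen. The changed group sits right on C7, an atom that gains a bond.

The forecaster reasoned that the barrier would hang mainly on how well the alkene accepts electrons. It reasoned that the trifluoromethyl group would pull electron density out of the double bond with no lone pair to give back. It expected the oxygen lone pairs of the trifluoromethoxy group to push density back into the double bond. The forecaster expected the trifluoromethyl member to have the lower barrier. It reasoned that the trifluoromethoxy group would keep much of its pull through the bonds, and it guessed a figure for the gap.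

The level is ωB97M-V/def2-TZVP//B3LYP-D3(BJ)/def2-SVP in the gas phase, the energies are given in electronic energy and a barrier is counted from the separated molecules, unless something else is named. The blind forecast that the trifluoromethyl member would have the lower barrier holds: the barrier in electronic energy above the separated molecules at ωB97M-V/def2-TZVP//B3LYP-D3(BJ)/def2-SVP in the gas phase for the trifluoromethyl member, 5.8 kcal/mol, is lower than that for the trifluoromethoxy member, 10.4 kcal/mol. From one member to the other, the barrier in electronic energy above the separated molecules at ωB97M-V/def2-TZVP//B3LYP-D3(BJ)/def2-SVP in the gas phase of the trifluoromethoxy member lies 4.6 kcal/mol above that of the trifluoromethyl member. As to the size of the gap, the blind forecast of 3.0 kcal/mol for the gap by which the trifluoromethyl member would lie below the other, both barriers taken in electronic energy above the separated molecules at ωB97M-V/def2-TZVP//B3LYP-D3(BJ)/def2-SVP in the gas phase, came out 1.6 kcal/mol too small, which counts as a hit.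

Now the transition states. The varied group stands on C7. The bond to look at next is C2-C7. C2-C7 at the transition state of the trifluoromethoxy member, 2.43 Å, is shorter than that bond at the transition state of the trifluoromethyl member, 2.56 Å. The other new bond is C1-C9. C1-C9 at the transition state of the trifluoromethyl member, 2.34 Å, is shorter than C2-C7, 2.56 Å, and C1-C9 at the transition state of the trifluoromethoxy member, 2.37 Å, is shorter than C2-C7, 2.43 Å.

By bond order is meant the Wiberg bond order in the IAO basis, at B3LYP-D3(BJ)/def2-SVP. At the transition state of the trifluoromethoxy member, C1-C9 and C2-C7 are about equally far along. Across the pair, the two members are about the same in the share of its change in bond order that C1-C9 has made and the share of its change in bond order that C2-C7 has made, all at the transition state. The transition state is early in both members.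

At the end of the step stands a reaction energy for the trifluoromethyl member of -76.1 kcal/mol in electronic energy between the separate, relaxed molecules of the two sides at ωB97M-V/def2-TZVP//B3LYP-D3(BJ)/def2-SVP in the gas phase. Beside it stands a reaction energy for the trifluoromethoxy member of -75.1 kcal/mol in electronic energy between the separate, relaxed molecules of the two sides at ωB97M-V/def2-TZVP//B3LYP-D3(BJ)/def2-SVP in the gas phase. Back at the barriers, the barrier in electronic energy above the separated molecules at B3LYP-D3(BJ)/def2-SVP in the gas phase for the trifluoromethoxy member, 7.9 kcal/mol, is higher than that for the trifluoromethyl member, 2.6 kcal/mol.

And how does the C2-C7 distance at the transition state go with the barrier?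

In this pair the lower barrier in electronic energy above the separated molecules at ωB97M-V/def2-TZVP//B3LYP-D3(BJ)/def2-SVP in the gas phase goes with the longer C2-C7 distance at the transition state.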